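`N[C:2]1=[C:8](N)C[N:3](N)[C:9](=O)N1`

The bond C9-C2 has to form, the bond N3-C8 has to form and the bond N3-C9 has to break in the reaction `N[C:2]1=[C:8](N)C[N:3](N)[C:9](=O)N1>>N[C@@:2]1([C@@:8]2(N)C[N:3]2N)N[C:9]1=O`. What changes in this step is this: a carbon-carbon bond forms, a carbon-nitrogen bond forms, a carbon-nitrogen bond breaks and a carbon-carbon double bond becomes a single bond; the class of this step holds steps that start from one molecule, taken from two public data sets and computed anew, that share one pattern of such changes with it. For the class it counts which bonds change and which of them share an atom, nothing else in the molecule; no member has more than 10 non-hydrogen atoms.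

The reactant is one six-membered ring: in sequence it holds C2, C8, a methylene carbon, N3, C9 and a ring nitrogen that bears hydrogen and is bonded back to C2. C2 and C8 are the two carbons of the ring's double bond, and each of them bears an amino group. N3 bears an amino group as well. C9 is the carbonyl carbon of a cyclic urea, flanked by N3 on one side and the hydrogen-bearing ring nitrogen on the other. The molecule is neutral, with no formal charge on any atom. In the product the six-membered ring is gone, and two three-membered rings stand in its place. The new bond N3-C8 closes one of them from N3, C8 and the methylene carbon; there C8 bears its amino group and N3 bears its own. The new bond C9-C2 closes the other from C2, C9 and the hydrogen-bearing nitrogen, with the carbonyl at C9 now inside a three-membered lactam. C2-C8 drops to a single bond and is the one link between the two rings; C2 and C8 are each bonded to four non-hydrogen atoms and drawn as stereocentres.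

Barriers from the minimum at the reactant end of the path, in electronic energy, in the gas phase, on geometries optimised at B3LYP-D3(BJ)/def2-SVP. This step's barrier is 96.8 kcal/mol at B3LYP-D3(BJ)/def2-SVP and 97.4 kcal/mol at ωB97M-V/def2-TZVP: it moves by +0.6 kcal/mol. Of its class 182 steps are computed alike: for them that move has a median of -1.7 kcal/mol, and eight of ten lie between -3.8 kcal/mol and +2.4 kcal/mol: this step lies inside that span. Here the allowance outweighs the class's median move, -1.7 kcal/mol; for a next step computed alike expect the barrier at ωB97M-V/def2-TZVP within 4.1 kcal/mol of its barrier at B3LYP-D3(BJ)/def2-SVP plus the class's median: in the class itself that held for eight of ten or more of the steps. Left as it stands, this step's 96.8 kcal/mol at B3LYP-D3(BJ)/def2-SVP lies 0.6 kcal/mol from its barrier at ωB97M-V/def2-TZVP; once the median is added the distance is 2.3 kcal/mol (the sum: 95.1 kcal/mol): within the allowance; for this one step adding the median widens the miss. This step is itself among the 182 steps counted.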